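`O=C1CC[N+:7](=[CH2:4])[N-:8]1.C[CH:6]=[CH2:9]>>C[C@@H:6]1[N:8]2C(=O)CC[N:7]2[CH2:4][CH2:9]1`

`O=C1CC[N+:7](=[CH2:4])[N-:8]1.COC(=O)O[CH:6]=[CH2:9]>>COC(=O)O[C@@H:6]1[N:8]2C(=O)CC[N:7]2[CH2:4][CH2:9]1`

The two reactions drawn here belong to one class: read from left to right, each is a 1,3-dipolar cycloaddition of an azomethine imine to an alkene.

Notes to self, for rebuilding this later. Same in both reactions: the azomethine imine, a five-membered ring running from a carbonyl carbon bonded to N8, through two methylene carbons, to N7. N7 carries the positive charge and a double bond to the outer methylene carbon C4; N8 carries the negative charge. Also the same: the alkene end C9, a bare methylene carbon double-bonded to C6. Two bonds form in each reaction, C4-C9 and N8-C6, and no bond breaks. C4-N7 drops to a single bond, and C9-C6 drops to a single bond. The one change is the group on C6. In the methyl member it is a methyl group, and the alkene is propene. In the methoxycarbonyloxy member it is a methoxycarbonyloxy group, attached to C6 through an oxygen, with a carbonyl and a methoxy end beyond that oxygen. The group sits directly on a reacting atom: C6 gains the bond to N8. Each product is a bicycle: a new five-membered ring, N7, C4, C9, C6, N8, closes onto the old ring, and the two rings share N7 and N8. The ring carbonyl stays, the formal charges are gone, and the group remains on C6, now a stereocentre bonded to N8.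

The level B3LYP-D3(BJ)/def2-SVP and the gas phase apply to every barrier here; the zero of both barriers is the separated molecules; one set of geometries, from B3LYP-D3(BJ)/def2-SVP, serves both kinds of energy, and the harmonic frequencies come from there too; a gap is called only where it is larger than 1.0 kcal/mol; a free energy here means 298.15 K and an ideal gas at 1 atm for every molecule; the free energy, unlike the electronic energy, counts that two separate molecules give up free motion to reach one saddle point.

The barriers in electronic energy are 3.5 kcal/mol for the methyl member and 3.7 kcal/mol for the methoxycarbonyloxy member; with 0.2 kcal/mol between the two, the barriers are too close to call.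

In free energy the barrier is 18.3 kcal/mol for the methyl member and 20.9 kcal/mol for the methoxycarbonyloxy member; the gap is 2.6 kcal/mol, and the lower barrier is the methyl member's.

Between electronic energy and free energy the two barriers move by +14.8 kcal/mol (the methyl member) and +17.2 kcal/mol (the methoxycarbonyloxy member); with its sign, as the methoxycarbonyloxy member's barrier less the methyl member's, the gap reads +0.2 kcal/mol and then +2.6 kcal/mol: a move of 2.4 kcal/mol.

Across 66 counted pairs of 96 reactions in this class, the sizes of the moves have these medians: 15.1 kcal/mol for a barrier, 0.5 kcal/mol for a gap; for eight of ten gaps the move is 1.0 kcal/mol or less; of the 42 pairs whose gap is called in electronic energy, the order in free energy is the same in 38, the reverse in none and too close to call in 4; this pair is one of those counted.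

Where a further pair of the class comes in, the gap in free energy is usually found within 1.0 kcal/mol of the gap in electronic energy; a barrier by itself moves by 15.1 kcal/mol in the median, at least twice as far as a gap (0.5 kcal/mol); how true the harmonic treatment is lies outside these numbers.

Worked on this pair: a move of 2.4 kcal/mol, beyond the allowance of 1.0 kcal/mol; in electronic energy the two are too close to call; in free energy the methyl member has the lower barrier.

How often such an estimate holds was counted on some computed cases of the class; for further cases it may hold less often.

The members are compared by their exo transition states, and the endo ones are left out. On the same geometries the more reliable ωB97M-V/def2-TZVP gives electronic barriers of 8.3 kcal/mol for the methyl member and 11.1 kcal/mol for the methoxycarbonyloxy member. By those values the methyl member has the lower barrier.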